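Bonds to track in `O=[S:5]1(=O)[CH2:7][CH:9]=[CH:4][CH:10]=[C:3](Br)[CH2:8]1>>O=[S:5]=O.Br[C:3](/[CH:10]=[CH:4]\[CH:9]=[CH2:7])=[CH2:8]`: C7-S5 and C8-S5 break, and no bond joins two atoms that stood unjoined on the left.

As drawn, from left to right, this step is a cheletropic loss of sulfur dioxide from a 2,7-dihydrothiepine 1,1-dioxide to a hexa-1,3,5-triene whose middle double bond is cis along the chain.

On the left, `O=[S:5]1(=O)[CH2:7][CH:9]=[CH:4][CH:10]=[C:3](Br)[CH2:8]1` is a seven-membered ring of one sulfur and six carbons. S5 carries two oxygens, and its two ring neighbours are C7 and C8, both methylene carbons with two hydrogens each. The other neighbour of C7 is C9, which bears one hydrogen. The other neighbour of C8 is C3, which bears the bromine. C9-C4 and C10-C3 are the two double bonds of the ring, and C4 and C10 bear one hydrogen each.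

On the right stand two separate molecules. S5 leaves with its two oxygens as `O=S=O`, bonded to nothing else. The other product is `[CH2:7]=[CH:9]/[CH:4]=[CH:10]\[C:3](=[CH2:8])Br`, an open chain of six carbons with C7 and C8 as its two methylene ends. C7-C9, C4-C10 and C3-C8 each rise to a double bond. C9-C4 and C10-C3 each drop to a single bond.

By reaction energy is meant the difference between the separate, relaxed molecules of the two sides; only the level of the energy changes: the geometries are those of B3LYP-D3(BJ)/def2-SVP; electronic energies in the gas phase are used throughout.

This step's reaction energy reads 3.8 kcal/mol at B3LYP/def2-SVP and 13.2 kcal/mol at B3LYP-D3(BJ)/def2-SVP: a shift of +9.4 kcal/mol.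

Within the class, over 137 counted steps, the shift has its median at +8.9 kcal/mol; +8.4 kcal/mol to +9.9 kcal/mol holds eight of ten; this step is among those counted and lies inside that span.

Given a further step of the class, its reaction energy at B3LYP/def2-SVP plus 8.9 kcal/mol stands for the one at B3LYP-D3(BJ)/def2-SVP, with a margin of 1.0 kcal/mol (how far the span above reaches from its median); such a margin covers the move from one level to the other and says nothing of the error left at the second.

This step by the rule: 3.8 kcal/mol plus 8.9 kcal/mol comes to 12.7 kcal/mol; at B3LYP-D3(BJ)/def2-SVP the calculation gives 13.2 kcal/mol; 0.5 kcal/mol apart, inside the margin. B3LYP-D3(BJ)/def2-SVP puts this step's reaction energy too low: on the same geometries ωB97M-V/def2-TZVP gives +20.2 kcal/mol.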